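`C[B:3](C)[O:2][C:6](CC#N)=[CH2:1].C[CH:4]=[O:8]`

What has to happen at C1-C4, B3-O8 and O2-B3 in `C[B:3](C)[O:2][C:6](CC#N)=[CH2:1].C[CH:4]=[O:8]>>C[B:3](C)[O:8][C@@H:4](C)[CH2:1][C:6](CC#N)=[O:2]`?

The step drawn here, read from left to right, is an aldol addition of a boron enolate to an aldehyde over a ring of six in which boron passes from the enolate's oxygen to the aldehyde's.

Take those bonds one at a time. C1-C4 forms, and it links the two molecules carbon to carbon. B3-O8 is a new bond as well, and O2-B3 breaks. C6-O2 rises to a double bond. C1-C6 drops to a single bond, and O8-C4 drops to a single bond as well.

Now the molecules. On the left stand two. In the enolate, a terminal methylene carbon, C1, is double-bonded to C6, and C6 also bears O2 and a cyanomethyl arm. O2 is bonded to B3, which carries two methyl groups. The aldehyde is acetaldehyde: C4 bears one hydrogen and a methyl group and is double-bonded to O8.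

On the right stands one molecule, a ketone. C6 is its carbonyl carbon, with O2 as the carbonyl oxygen, and it is flanked by the cyanomethyl arm and by C1. C1 is a methylene carbon between C6 and C4. C4 carries a hydrogen, a methyl group and O8, and it is drawn as a stereocentre with one definite configuration. O8 is bonded to B3, and B3 bears two methyl groups.

Reaction energies are differences between the separate, relaxed molecules of the two sides; the geometries come from B3LYP-D3(BJ)/def2-SVP and stay the same at both levels; electronic energies in the gas phase are used throughout. The reaction energy of this step is -24.1 kcal/mol at B3LYP/def2-SVP, -31.1 kcal/mol at B3LYP-D3(BJ)/def2-SVP; that is a shift of -7.0 kcal/mol. Within the class, over 54 counted steps, the shift has a median of -5.6 kcal/mol, eight of ten from -7.0 kcal/mol to -2.9 kcal/mol; among those counted, this step lies at the lower end of that span. With a further step of this class in hand, the reaction energy at B3LYP-D3(BJ)/def2-SVP is estimated as the one at B3LYP/def2-SVP less 5.6 kcal/mol; the margin is 2.7 kcal/mol (how far the span above reaches from its median); the margin is on the shift between the two levels alone, not on how accurate either level is. Applied to this step, the rule turns -24.1 kcal/mol into -29.7 kcal/mol (less 5.6 kcal/mol), against -31.1 kcal/mol at B3LYP-D3(BJ)/def2-SVP; 1.4 kcal/mol apart, inside the margin.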